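Start with what sits beside the reacting atoms in the drawing: `O=[N+]([O-])[C@@H]1[C@@H](C2CC2)[C@H:1]2[N:7]=[N:3][C@@H:9]1[CH:6]=[N:4]2>>O=[N+]([O-])[C@@H]1[C@@H](C2CC2)[CH:1]=[N:4][CH:6]=[CH:9]1.[N:3]#[N:7]`. The step drawn here, read from left to right, is a retro-Diels-Alder loss of dinitrogen from the bicyclic adduct of an azine and an alkene. The reactant `O=[N+]([O-])[C@@H]1[C@@H](C2CC2)[C@@H:1]2[N:4]=[CH:6][C@H:9]1[N:3]=[N:7]2` is a bicycle with C1 and C9 as its bridgeheads, each bearing one hydrogen. Three two-atom bridges join them: N7 and N3 in a nitrogen-nitrogen double bond, C6 and N4 in a carbon-nitrogen double bond, and a saturated two-carbon bridge. That saturated bridge holds the substituents. The carbon bonded to C9 carries a nitro group and one hydrogen; the carbon bonded to C1 carries a cyclopropyl group and one hydrogen. Each group sits one bond away from a bridgehead. C6 carries one hydrogen, N4 none. C9-N3 breaks and N7-C1 breaks, and N3 and N7 leave as dinitrogen, `[N:3]#[N:7]`. N3-N7 rises to a triple bond. The product `O=[N+]([O-])[C@H]1[CH:9]=[CH:6][N:4]=[CH:1][C@@H]1C1CC1` is one six-membered ring with N4 as its only nitrogen, and its two double bonds are new: C1-N4 rises to a double bond and C9-C6 rises to a double bond, while N4-C6 drops to a single bond. C1 and C9 now have three neighbours each. Electronic energies in the gas phase, barriers from the reactant at its lowest located minimum; both levels on geometries from B3LYP-D3(BJ)/def2-SVP. 6.3 kcal/mol at B3LYP/def2-SVP, 6.8 kcal/mol at B3LYP-D3(BJ)/def2-SVP: this step's barrier moves by +0.5 kcal/mol between the two. The class's own record, 376 steps computed alike: a median move of +0.3 kcal/mol, eight of ten from +0.1 kcal/mol to +0.6 kcal/mol: this step lies inside that span. Between B3LYP/def2-SVP and B3LYP-D3(BJ)/def2-SVP the class's median move is small, +0.3 kcal/mol: on a next step of this class computed alike it is the allowance that counts: 0.3 kcal/mol around the barrier at B3LYP/def2-SVP with the median added, as in eight of ten or more of these steps. With nothing added this step's barrier at B3LYP/def2-SVP lies 0.5 kcal/mol from the one at B3LYP-D3(BJ)/def2-SVP; the class's median brings it to 6.6 kcal/mol, which is 0.2 kcal/mol off: within the allowance. None of the 376 steps counted is this step.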